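`COC[C-:9]([N+:8]#[C:6]C)[C:4](C)=[O:7]>>COC[c:9]1[n:8][c:6](C)[o:7][c:4]1C` and `C[C:6]#[N+:8][C-:9](C)[C:4](C)=[O:7]>>C[c:6]1[n:8][c:9](C)[c:4](C)[o:7]1`.

The pair shown is made of two reactions of a single class: each time, from left to right as drawn, a ring closure of a C-acyl nitrile ylide to an oxazole.

One group is swapped between these two: the methoxymethyl member has a methoxymethyl group where the methyl member has a methyl group. In both members, the left-hand side is an open chain. C9 carries the formal minus charge and is bonded to N8 and to C4, and C4 carries a methyl group and is double-bonded to O7. N8 carries the formal plus charge and is triple-bonded to C6, which carries a methyl group. The right-hand side is an uncharged five-membered ring. Its atoms run C9, N8, C6, O7, C4 and back to C9. The new bond is C6-O7, which closes the ring, and no bond is gone outright. C4-O7 drops to a single bond, C9-C4 rises to a double bond, and C6-N8, triple on the left, is double on the right. The changed group is on C9 on both sides, directly on an atom whose bonds change. On the left, C9 is the charged carbon of the chain; on the right, it is a ring carbon between N8 and C4. The group is further off from C6-O7: C9 is bonded to neither C6 nor O7.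

Lower means more negative or less positive, and a lower member is named only where the two differ by more than 1.0 kcal/mol; for both members the reaction energy is taken between the reactant and the product, each at its lowest located minimum, right-hand side less left-hand side; neither the kind of energy nor the medium changes: each number is an electronic reaction energy in the gas phase; reactants and products keep the structures optimised at B3LYP-D3(BJ)/def2-SVP, at whichever level their energy is computed.

At B3LYP/def2-SVP, -41.7 kcal/mol is computed as the reaction energy of the methoxymethyl member, -44.1 kcal/mol as that of the methyl member; the methyl member's reaction energy is the lower of the two, by 2.4 kcal/mol.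

The methoxymethyl member has a reaction energy of -41.7 kcal/mol at B3LYP-D3(BJ)/def2-SVP, the methyl member one of -44.0 kcal/mol, so that the methyl member lies 2.3 kcal/mol lower.

Run the methyl member's reaction forwards and the methoxymethyl member's backwards, on paper: the energy of that exchange is the methyl member's reaction energy less the methoxymethyl member's.

From B3LYP/def2-SVP to B3LYP-D3(BJ)/def2-SVP, 0.0 kcal/mol is the shift of the methoxymethyl member's reaction energy and +0.1 kcal/mol that of the methyl member's; that takes the difference from -2.4 kcal/mol to -2.3 kcal/mol: a change of 0.1 kcal/mol.

Within the class (40 counted pairs from 41 reactions), the median shift of a reaction energy is 0.6 kcal/mol in size, the median change of a difference 0.5 kcal/mol; eight in ten differences change by 0.7 kcal/mol or less; a lower member is named at B3LYP/def2-SVP in 26 pairs; at B3LYP-D3(BJ)/def2-SVP that member stays lower in 25, gives way in none, and the call is too close in 1; the pairs counted for the class include this pair.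

For one more pair from the class, carry the difference at B3LYP/def2-SVP over unchanged; eight times out of ten the difference at B3LYP-D3(BJ)/def2-SVP lies within 0.7 kcal/mol of that; in 25 of the 26 ranked pairs the lower member stays the same; a difference changes by 0.5 kcal/mol in the median, a reaction energy on its own shifts by 0.6 kcal/mol: more, though not twice as much; the counts compare one setting with the other and give no verdict on either level.

For this pair the rule is off by 0.1 kcal/mol, a miss within the 0.7 kcal/mol that covers eight pairs in ten; and the methyl member keeps the lower reaction energy from B3LYP/def2-SVP to B3LYP-D3(BJ)/def2-SVP.

How often such an estimate holds was counted on some computed cases of the class; for further cases it may hold less often.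

On the same geometries the more reliable ωB97M-V/def2-TZVP gives reaction energies of -49.7 kcal/mol for the methoxymethyl member and -52.3 kcal/mol for the methyl member.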